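Notes to self on this ring closure. Start with the drawing of the reactant, `[OH+]=[C:8]([CH:6]=[CH2:1])[C:7](c1ccco1)=[CH2:2]`. C8 carries the protonated oxygen and links two arms. One arm is C6, a vinyl carbon that ends in the methylene end C1. The other is C7, which bears the furyl group and ends in the methylene end C2. So both reacting termini are bare methylene ends, and the furan ring stands on the carbon next to C2. The product, `O[C:8]1=[C:7](c2ccco2)[CH2:2][CH2:1][CH+:6]1`, holds a ring of five carbons. The new bond is C1-C2, while C7-C8 rises to a double bond, and C1-C6, C7-C2 and the bond from C8 to the oxygen drop to single bonds. As drawn, the formal charge sits on the oxygen in the reactant and on C6 in the product.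

The forecaster reasoned that the closure should only relocate the charge. It thought neutral pericyclic closures should therefore have higher barriers than this one. It expected the twisting of both vinyl groups out of conjugation to keep the climb from vanishing. The forecaster judged that the furyl group would give weak help in the open cation. In the closed cation it expected strong donation from that ring and, mistakenly, from the hydroxy group on C8, which sits on the middle carbon of the allyl cation and so cannot take up the charge by resonance. Replacing a pi bond with a sigma bond should add to that, and the forecaster concluded that the step would run clearly downhill.

Now the energies. What follows is electronic energy at ωB97M-V/def2-TZVP on geometries from B3LYP-D3(BJ)/def2-SVP in the gas phase wherever nothing else is named, with each barrier counted from the reactant at its lowest located minimum. For the saddle point, the calculation arrives at a barrier of 15.2 kcal/mol in electronic energy above the reactant at its lowest located minimum at ωB97M-V/def2-TZVP//B3LYP-D3(BJ)/def2-SVP in the gas phase. The blind forecast of 13.0 kcal/mol for the barrier in electronic energy above the reactant at its lowest located minimum at ωB97M-V/def2-TZVP//B3LYP-D3(BJ)/def2-SVP in the gas phase was 2.2 kcal/mol too low. On the product side, the calculation has a reaction energy of -26.0 kcal/mol in electronic energy between the separate, relaxed molecules of the two sides at ωB97M-V/def2-TZVP//B3LYP-D3(BJ)/def2-SVP in the gas phase. The blind forecast of -17.0 kcal/mol for the reaction energy in electronic energy between the separate, relaxed molecules of the two sides at ωB97M-V/def2-TZVP//B3LYP-D3(BJ)/def2-SVP in the gas phase was 9.0 kcal/mol too high.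

What about the zero of the count? The path has a starting point of its own, the minimum at its reactant end, and from there the saddle point carries a barrier of 9.5 kcal/mol in electronic energy above the minimum at the reactant end of the path at ωB97M-V/def2-TZVP//B3LYP-D3(BJ)/def2-SVP in the gas phase.

Next, the level of theory with the geometries kept: on the geometries optimised at B3LYP-D3(BJ)/def2-SVP, the saddle point's and those of the minima on both sides, the barrier in electronic energy above the reactant at its lowest located minimum in the gas phase comes to 14.9 kcal/mol at B3LYP-D3(BJ)/def2-SVP, 14.8 kcal/mol at M06-2X/6-311+G(d,p), 15.0 kcal/mol at M06-2X/def2-TZVP, 15.1 kcal/mol at ωB97X-D/6-311+G(d,p) and 15.2 kcal/mol at ωB97M-V/def2-TZVP. One shift at a time: set against B3LYP-D3(BJ)/def2-SVP, M06-2X/6-311+G(d,p)//B3LYP-D3(BJ)/def2-SVP moves the barrier, counted from the reactant at its lowest located minimum, by 0.1 kcal/mol, which counts as about the same, both in electronic energy in the gas phase. Next, set against B3LYP-D3(BJ)/def2-SVP, M06-2X/def2-TZVP//B3LYP-D3(BJ)/def2-SVP moves the barrier, counted from the reactant at its lowest located minimum, by 0.1 kcal/mol, which counts as about the same, both in electronic energy in the gas phase. And set against B3LYP-D3(BJ)/def2-SVP, ωB97X-D/6-311+G(d,p)//B3LYP-D3(BJ)/def2-SVP moves the barrier, counted from the reactant at its lowest located minimum, by 0.2 kcal/mol, which counts as about the same, both in electronic energy in the gas phase.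

Last come the continuum media. Going from the gas phase to a conductor-like polarizable continuum model of toluene at B3LYP-D3(BJ)/def2-SVP, in electronic energy, lowers the barrier, counted from the reactant at its lowest located minimum, by 1.4 kcal/mol. With the second model of that solvent, going from the gas phase to the SMD (solvation model based on density) continuum model of toluene at B3LYP-D3(BJ)/def2-SVP, in electronic energy, lowers the barrier, counted from the reactant at its lowest located minimum, by 1.5 kcal/mol. Then the polar side of the set: going from the gas phase to a conductor-like polarizable continuum model of acetonitrile at B3LYP-D3(BJ)/def2-SVP, in electronic energy, lowers the barrier, counted from the reactant at its lowest located minimum, by 2.8 kcal/mol. Finally, going from the gas phase to the SMD (solvation model based on density) continuum model of acetonitrile at B3LYP-D3(BJ)/def2-SVP, in electronic energy, lowers the barrier, counted from the reactant at its lowest located minimum, by 3.3 kcal/mol.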